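What happens to a hydrogen shift from boron to carbon when the ring on the nitrogen between them changes from 4-methoxyphenyl to 3-fluorophenyl? The step is drawn as `COc1ccc([N+:2]([BH3-:7])=[CH2:3])cc1>>COc1ccc([N:2]([BH2:7])[CH3:3])cc1`. Its reactant, `[BH3-:7][N+:2](=[CH2:3])c1ccc(OC)cc1`, carries a positive formal charge on N2 and a negative one on B7, and C3 is a methylene end joined to N2 by a double bond. H7 moves from B7 to C3: H7-C3 forms, B7-H7 breaks, and C3-N2 drops to a single bond. The second member starts from `[BH3-][N+](=C)c1cccc(F)c1`.

The two reactions differ in the aryl group on N2 alone. N2 stays bonded to C3, B7 and the ring throughout, and it stands next to both atoms that exchange H7. The varied group therefore sits one atom away from the bonds that form and break. Its methoxy group stands para to N2 in one member, and its fluorine stands meta to N2 in the other. Does an exchange at this position alter the barrier?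

Unless something else is named, barriers are counted from the reactant at its lowest located minimum and given in electronic energy, in the gas phase, at ωB97M-V/def2-TZVP//B3LYP-D3(BJ)/def2-SVP. In this pair, going from the 4-methoxyphenyl member to the 3-fluorophenyl member lowers the barrier in electronic energy above the reactant at its lowest located minimum at ωB97M-V/def2-TZVP//B3LYP-D3(BJ)/def2-SVP in the gas phase by 1.1 kcal/mol, from 27.5 kcal/mol to 26.4 kcal/mol.

What, then, do the two saddle points look like? Charges are IAO charges and bond orders are Wiberg bond orders in the IAO basis, at B3LYP-D3(BJ)/def2-SVP. Where on the path does each saddle point lie? As for its position, the transition state is early in both members. C3 receives H7, and the obvious opening question is how far H7-C3 has come in each member. B7 gives H7 up, and B7-H7 is the next bond to ask about, along with the charges on the three atoms involved. At the saddle points, the two members are about the same in the mean share of their change in bond order that the two forming and breaking bonds have made, the charge on B7, the charge on H7, the charge on C3 and the synchronicity, all at the transition state.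

Where does the step end? The products are `[BH2:7][N:2]([CH3:3])c1ccc(OC)cc1` and `[BH2:7][N:2]([CH3:3])c1cccc(F)c1`: C3 is now a methyl carbon, B7 carries two hydrogens, and the formal charges on N2 and B7 are gone. Comparing the two ends of the step, the reaction energy in electronic energy between the reactant and the product, each at its lowest located minimum at ωB97M-V/def2-TZVP//B3LYP-D3(BJ)/def2-SVP in the gas phase for the 3-fluorophenyl member, -33.0 kcal/mol, is lower than that for the 4-methoxyphenyl member, -31.0 kcal/mol.

Beside the first pair of barriers stands a second one: the barrier in electronic energy above the reactant at its lowest located minimum at B3LYP-D3(BJ)/def2-SVP in the gas phase for the 4-methoxyphenyl member, 28.0 kcal/mol, is higher than that for the 3-fluorophenyl member, 26.2 kcal/mol.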